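Look at what hangs on the reacting carbons. In `C[Si](C)(C)[C:1]([CH:7]=[CH2:4])=[CH2:9]` a trimethylsilyl group sits on C1, an inner carbon of a four-carbon chain with two double bonds, and C1 is the neighbour of the methylene end C9; the other methylene end, C4, is joined to C7, which carries one hydrogen. In `O=[N+]([O-])[CH:8]=[CH2:6]`, nitroethene, the nitro group sits on C8, and C6 is a bare methylene end. The reaction as drawn is `C[Si](C)(C)[C:1]([CH:7]=[CH2:4])=[CH2:9].O=[N+]([O-])[CH:8]=[CH2:6]>>C[Si](C)(C)[C:1]1=[CH:7][CH2:4][C@H:8]([N+](=O)[O-])[CH2:6][CH2:9]1`. The step drawn here, read from left to right, is a Diels-Alder reaction.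

The product, `C[Si](C)(C)[C:1]1=[CH:7][CH2:4][C@H:8]([N+](=O)[O-])[CH2:6][CH2:9]1`, is a six-membered carbon ring with one ring double bond. The trimethylsilyl group sits on C1, one carbon of that double bond, and the nitro group sits on C8, a ring carbon that also carries one hydrogen and is drawn with one defined configuration. C4-C8 forms, joining a methylene end of one molecule to the nitro-bearing carbon of the other. C9-C6 forms, joining the two remaining methylene ends. C4-C7 drops to a single bond, C1-C9 drops to a single bond, and C8-C6 drops to a single bond. C7-C1 rises to a double bond. C1 and C8 stand three ring bonds apart in either direction. The transition state of this step is endo, with the nitro group as the reference group, and its reacting atoms form a ring of six atoms.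

Both levels are run on one set of geometries, from B3LYP-D3(BJ)/def2-SVP; a reaction energy is the difference between the separate, relaxed molecules of the two sides; electronic energies in the gas phase are used throughout. From B3LYP-D3(BJ)/def2-SVP to B3LYP-D3(BJ)/def2-TZVP this step's reaction energy goes from -52.8 kcal/mol to -44.3 kcal/mol, a shift of +8.5 kcal/mol. Among the 4,069 steps counted for this class, shifts run from +5.0 kcal/mol to +8.9 kcal/mol in eight cases of ten, with a median of +7.6 kcal/mol; this step is among those counted and lies inside that span. For a further step of this class, the reaction energy at B3LYP-D3(BJ)/def2-TZVP is estimated as the one at B3LYP-D3(BJ)/def2-SVP plus 7.6 kcal/mol, with a margin of 2.6 kcal/mol, that span's farthest reach from its median; the margin is on the shift between the two levels alone, not on how accurate either level is. For this step the rule yields -52.8 kcal/mol plus 7.6 kcal/mol, that is -45.2 kcal/mol; the value computed at B3LYP-D3(BJ)/def2-TZVP is -44.3 kcal/mol; the difference, 0.9 kcal/mol, is inside the margin.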